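The starting structure is a cyclopentadiene ring, `C[C@:3]1([CH:4]=O)[CH:9]=[CH:6][CH:2]=[C:7]1c1ccoc1`. Its one saturated ring carbon, C3, bears a methyl group and a formyl group, whose carbon is C4. On one side of C3 stands C9, a ring carbon with a hydrogen. On the other side stands C7, which bears a furyl group. The ring holds two double bonds, C9-C6 and C2-C7, with the single bond C6-C2 between them. C3 thus has two ring neighbours that can receive C4, so the structure offers a fork.

On the shift away from the group, C4 goes to C9: C4-C9 forms and C4-C3 breaks, giving `C[C:3]1=[C:7](c2ccoc2)[CH:2]=[CH:6][C@@H:9]1[CH:4]=O`. As drawn, C3-C7 rises to a double bond and C6-C2 rises to a double bond, while C9-C6 drops to a single bond and C2-C7 drops to a single bond. C9 then bears a hydrogen and the formyl group, and the furyl group stands on the double bond C3-C7.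

On the shift onto the substituted carbon, C4 goes to C7: C4-C7 forms and C4-C3 breaks, giving `C[C:3]1=[CH:9][CH:6]=[CH:2][C@:7]1(c1ccoc1)[CH:4]=O`. Here C3-C9 rises to a double bond and C2-C6 rises to a double bond, while C7-C2 drops to a single bond and C6-C9 drops to a single bond. C7 then bears both the furyl group and the formyl group, and it is the new saturated carbon of the ring. Each path makes one bond and breaks one, and the group that moves is the same in both.

From these structures alone, one would expect the receiving carbon to set the two paths apart. The forecaster reasoned that a receiving carbon bearing only hydrogen would leave the bridging transition state open, and that the furyl group would stay on a double bond and extend the conjugation. At the substituted carbon the incoming formyl group would have to pass the furyl ring, and that ring would have to twist away. The product of that path would hold a quaternary centre, and the furyl group would end up cut off from the diene. The forecaster expected that the shift away from the group would have the lower barrier.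

Barriers are counted from the reactant at its lowest located minimum; unless something else is named they are given in electronic energy, in the gas phase, at ωB97M-V/def2-TZVP//B3LYP-D3(BJ)/def2-SVP. The blind forecast that the shift away from the group path would have the lower barrier does not hold: the barrier in electronic energy above the reactant at its lowest located minimum at ωB97M-V/def2-TZVP//B3LYP-D3(BJ)/def2-SVP in the gas phase on the shift away from the group path, 16.6 kcal/mol, and that on the shift onto the substituted carbon path, 16.8 kcal/mol, are about the same.

The two saddle points can now be read at the atoms around C4. By bond order is meant the Wiberg bond order in the IAO basis, by charge the IAO charge, at B3LYP-D3(BJ)/def2-SVP. The optimised structure for the move to C9 shows lengths of 1.84 Å for C4-C9 and 1.85 Å for C4-C3 at the transition state of the shift away from the group path. In terms of progress, at the transition state of the shift away from the group path, C4-C3 and C4-C9 are about equally far along. For the move to C7, the corresponding structure has lengths of 1.89 Å for C4-C7 and 1.93 Å for C4-C3 at the transition state of the shift onto the substituted carbon path.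

With both structures in view, the two barriers can be set beside each other once more. The barrier in electronic energy above the reactant at its lowest located minimum at ωB97M-V/def2-TZVP//B3LYP-D3(BJ)/def2-SVP in the gas phase of the shift onto the substituted carbon path and that of the shift away from the group path lie 0.2 kcal/mol apart, which counts as about the same. The shift away from the group path and the shift onto the substituted carbon path lie too close to name a winner.

The two structures can also be compared point by point. Their place along the reaction comes in one statement: the transition state is central in both paths. The bond that breaks on both paths can be compared directly: C4-C3 at the transition state of the shift away from the group path, 1.85 Å, is shorter than that bond at the transition state of the shift onto the substituted carbon path, 1.93 Å. On the migrating carbon and the carbon it leaves, the two paths are about the same in the charge on C4 and the charge on C3, all at the transition state. The receiving atoms are different carbons on the two paths, and the calculation places -0.15 e on C9 at the transition state of the shift away from the group path and -0.01 e on C7 at the transition state of the shift onto the substituted carbon path.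

The two products can be compared as well: the reaction energy in electronic energy between the separate, relaxed molecules of the two sides at ωB97M-V/def2-TZVP//B3LYP-D3(BJ)/def2-SVP in the gas phase on the shift onto the substituted carbon path, 3.1 kcal/mol, is higher than that on the shift away from the group path, 0.9 kcal/mol. A final comparison concerns the barriers once again: the barrier in electronic energy above the reactant at its lowest located minimum at B3LYP-D3(BJ)/def2-SVP in the gas phase on the shift away from the group path, 16.5 kcal/mol, and that on the shift onto the substituted carbon path, 17.1 kcal/mol, are about the same.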